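Which bonds must be made and broken between the labelled atoms in `C[C:4](/[CH:8]=[C:2](/c1ccc(Cl)cc1)[CH:9]=[CH2:3])=[C:6]=O>>C[C:4]1=[CH:8][C:2](c2ccc(Cl)cc2)=[CH:9][CH2:3][C:6]1=O`, and what stands at those atoms in the two structures?

As drawn, from left to right, this step is a six-electron ring closure of a dienylketene to a cyclohexa-2,4-dienone.

The bond to be made is C6-C3, which joins the central ketene carbon to the methylene end of the chain. No bond is drawn as breaking outright. The reactant `[CH2:3]=[CH:9]/[C:2](=[CH:8]\[C:4](C)=[C:6]=O)c1ccc(Cl)cc1` is an open chain of six carbons, read C6, C4, C8, C2, C9, C3. C6 carries the oxygen by a double bond and is doubly bonded to C4 as well. C4 bears a methyl group and is singly bonded to C8, a carbon with one hydrogen. C2 bears a para-chlorophenyl group and is doubly bonded to C8 and singly bonded to C9, which also has one hydrogen. C3 is the terminal methylene carbon, doubly bonded to C9. In the drawing of the product, C6-C4 drops to a single bond, C4-C8 rises to a double bond, C8-C2 drops to a single bond, C2-C9 rises to a double bond, and C9-C3 drops to a single bond. The product `C[C:4]1=[CH:8][C:2](c2ccc(Cl)cc2)=[CH:9][CH2:3][C:6]1=O` is a six-membered carbon ring in which C6 is a ketone carbon flanked by C4 and C3, and C3 keeps its two hydrogens as a ring methylene.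

No structure was relaxed in a solvent model: each such model acts on the gas-phase geometries as they are; all barriers rest on electronic energies from B3LYP-D3(BJ)/def2-SVP; the zero of every barrier is the minimum at the reactant end of the path. From the gas phase to a conductor-like polarizable continuum model of toluene this step's barrier goes from 6.4 kcal/mol to 6.1 kcal/mol, a shift of -0.3 kcal/mol with the change of medium. Among the steps counted for the class, 67 in all, the same change of medium shifts the barrier by -0.2 kcal/mol in the median, and by -0.3 kcal/mol to -0.1 kcal/mol in eight of ten; this step, itself counted, lies at the lower edge of that span. When a further step of the class is taken up, take 0.2 kcal/mol off the value in the gas phase, and the result estimates that step's barrier in the conductor-like model of toluene; the margin that goes with the estimate is 0.1 kcal/mol, the farthest that the span runs from its median; the margin is on the shift alone, not on how true the continuum model is. This step's barrier by the rule is 6.4 kcal/mol less 0.2 kcal/mol, which is 6.2 kcal/mol; computed in the conductor-like model of toluene, the barrier is 6.1 kcal/mol; the gap, 0.1 kcal/mol, lies inside the margin; had nothing been taken off, 0.3 kcal/mol would lie between the two.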